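Start with what sits at the reacting atoms as drawn: `COC(=O)C[C:5]#[N+:4][S-:6].c1cncc([C:8]#[CH:9])c1>>COC(=O)C[c:5]1[n:4][s:6][c:8](-c2cccnc2)[cH:9]1`. The step drawn here, read from left to right, is a 1,3-dipolar cycloaddition of a nitrile sulfide to an alkyne. The nitrile sulfide is a chain of three reacting atoms: C5, N4 and S6. C5 is joined to N4 by a triple bond and carries a methylene group, and that methylene group bears the methyl ester. N4 has the formal positive charge and is bonded to C5 and S6. S6 has the formal negative charge and is terminal, with N4 as its one neighbour. The alkyne is a pyridine carrying an ethynyl group: C8 is bonded to a ring carbon of the pyridine, and one further ring carbon separates that carbon from the ring nitrogen. C9 is the terminal alkyne carbon and carries one hydrogen. Two bonds form: C5-C9 joins the carbon of the nitrile sulfide to the hydrogen-bearing alkyne carbon, and S6-C8 joins the sulfur to the pyridine-bearing alkyne carbon. The product is a five-membered ring running C5, N4, S6, C8, C9. C5-N4 and C9-C8, triple bonds in the reactants, are ring bonds of the product. N4 and S6 carry no formal charge in the product as drawn. A barrier is counted from the separated molecules; the level is B3LYP-D3(BJ)/def2-SVP throughout, and the kind of energy is electronic; nothing was optimised in a solvent model: the gas-phase geometries are kept, and the energy in such a model is computed on them as they are. The barrier of this step is 4.1 kcal/mol in the gas phase, 8.1 kcal/mol in a conductor-like polarizable continuum model of acetonitrile: a change of +4.0 kcal/mol. Taking the 413 counted steps of the class together, a median shift of +2.5 kcal/mol is found, and a span of +1.9 kcal/mol to +3.8 kcal/mol for eight of ten; this step belongs to those counted and lies above that span. Should a further step of the class come up, add 2.5 kcal/mol to the value in the gas phase, and the result estimates that step's barrier in the conductor-like model of acetonitrile, in most cases within 1.3 kcal/mol, the farthest that the span runs from its median; what the margin covers is the shift's spread among the counted steps, not a model's error; more than half of the median shift is margin here (1.3 kcal/mol of 2.5 kcal/mol): the direction carries to a further step, the size much less so. Taking this step as the case, 4.1 kcal/mol plus 2.5 kcal/mol is 6.6 kcal/mol, and the calculation in the conductor-like model of acetonitrile has 8.1 kcal/mol, and that leaves 1.5 kcal/mol, outside the margin; had nothing been added, 4.0 kcal/mol would lie between the two.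

How often such an estimate holds was counted on some computed cases of the class; for further cases it may hold less often.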